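In `CC(C)[C:4](=[CH2:5])[N-:8][N+:7]#[C:6]C>>CC(C)[C:4]1=[N:8][N:7]=[C:6](C)[CH2:5]1`, the one bond to make is C6-C5, no bond has to be broken outright, and N8-C4, C6-N7 and C4-C5 have to change their order. As drawn, from left to right, this step is a 1,5-electrocyclisation of an N-vinyl nitrile imine.

The reactant is an open chain of five atoms, running C5, C4, N8, N7, C6. C5 is a methylene end, joined to C4 by a double bond. C4 bears the isopropyl group and is joined to N8 by a single bond. N8 carries a formal negative charge and N7, its neighbour, a formal positive charge, and the molecule as a whole is neutral. The link between these two nitrogens is drawn as a single bond on both sides of the arrow. N7 is joined to C6 by a triple bond, and C6 bears a methyl group. The two ends of the chain, C5 and C6, are unbonded in the reactant.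

C6-C5 forms, and this closes the chain into a five-membered ring. C4-C5 drops to a single bond, N8-C4 rises to a double bond, and C6-N7 drops from a triple to a double bond. In the product, C5 is a ring methylene standing between C4 and C6, C4 bears the isopropyl group, and C6 bears the methyl group. N8 and N7 carry no formal charge and no substituent. No hydrogen changes its place.

Geometries from B3LYP-D3(BJ)/def2-SVP; on them electronic energies in the gas phase, barriers from the reactant at its lowest located minimum. At B3LYP-D3(BJ)/def2-SVP this step's barrier is 18.0 kcal/mol, at ωB97M-V/def2-TZVP 14.8 kcal/mol: a move by -3.2 kcal/mol. Eight of ten of the 100 steps of its class computed alike show a move between -4.6 kcal/mol and -2.9 kcal/mol, with a median of -3.4 kcal/mol: this step lies inside that span. What to allow for on a next step of this class computed alike: 1.2 kcal/mol around the barrier at B3LYP-D3(BJ)/def2-SVP with the class's median added, as in eight of ten or more of these steps. For this step too the sum came within the allowance: 14.6 kcal/mol, 0.2 kcal/mol from its barrier at ωB97M-V/def2-TZVP; without the median added the miss is 3.2 kcal/mol; this step is one of the 100 steps counted.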